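Look at the reaction as drawn: `C=C/[CH:4]=[CH:1]\[CH:9]=[C:2](\OC)[CH2:3]C(F)(F)F>>C=C[CH2:4]/[CH:1]=[CH:9]\[C:2](OC)=[CH:3]\C(F)(F)F`. C3 carries the trifluoromethyl group and H3, and its neighbour C2 carries the methoxy group. At the other end of the chain, C4 carries a vinyl group. Between them you can trace the double bond C2-C9, the single bond C9-C1 and the double bond C1-C4.

As drawn, from left to right, this step is a [1,5]-sigmatropic hydrogen shift.

What has to change? H3-C3 breaks and H3-C4 forms. In the drawing, C3-C2 rises to a double bond and C2-C9 drops to a single bond. C9-C1 rises to a double bond and C1-C4 drops to a single bond.

How high should this climb be? From the structures one would expect the methoxy group on C2 to make the transition state a bit easier to reach. The forecaster reasoned that the trifluoromethyl group on C3 would strengthen the carbon-hydrogen bond there and resist loss of H3. The forecaster expected the two effects roughly to cancel and the methoxy group to lower the barrier a little.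

And the product? The forecaster reasoned that cutting the vinyl group off from the conjugated chain would cost energy. The forecaster expected the new alkene, with its donor and acceptor groups, to pay some of this back. The forecaster concluded that the step should be nearly thermoneutral and slightly uphill.

Now, what does "the barrier" mean? Unless something else is named, an energy here is an electronic energy at ωB97M-V/def2-TZVP on geometries from B3LYP-D3(BJ)/def2-SVP in the gas phase, and a barrier is counted from the reactant at its lowest located minimum. For this saddle point the calculation gives a 45.4 kcal/mol barrier in electronic energy above the reactant at its lowest located minimum at ωB97M-V/def2-TZVP//B3LYP-D3(BJ)/def2-SVP in the gas phase. As for the height of the climb, the blind forecast of 33.0 kcal/mol for the barrier in electronic energy above the reactant at its lowest located minimum at ωB97M-V/def2-TZVP//B3LYP-D3(BJ)/def2-SVP in the gas phase lies 12.4 kcal/mol under the calculated value.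

Where else can you start the count? The minimum at the reactant end of the path is a starting point of its own. From there you face a 39.0 kcal/mol barrier in electronic energy above the minimum at the reactant end of the path at ωB97M-V/def2-TZVP//B3LYP-D3(BJ)/def2-SVP in the gas phase.

Now hold the geometries fixed and change the level. On the geometries optimised at B3LYP-D3(BJ)/def2-SVP, the saddle point's and those of the minima on both sides, the barrier in electronic energy above the reactant at its lowest located minimum in the gas phase comes to 43.2 kcal/mol at B3LYP-D3(BJ)/def2-SVP, 44.1 kcal/mol at B3LYP-D3(BJ)/6-31G(d), 44.6 kcal/mol at ωB97X-D/6-311+G(d,p), 45.5 kcal/mol at ωB97X-D/def2-TZVP and 45.4 kcal/mol at ωB97M-V/def2-TZVP. Go through the changes one at a time. In electronic energy in the gas phase, the change from B3LYP-D3(BJ)/def2-SVP to B3LYP-D3(BJ)/6-31G(d)//B3LYP-D3(BJ)/def2-SVP moves the barrier, counted from the reactant at its lowest located minimum, by 0.9 kcal/mol, which counts as about the same. Next, in electronic energy in the gas phase, the change from B3LYP-D3(BJ)/def2-SVP to ωB97X-D/6-311+G(d,p)//B3LYP-D3(BJ)/def2-SVP raises the barrier, counted from the reactant at its lowest located minimum, by 1.4 kcal/mol. And finally, in electronic energy in the gas phase, the change from B3LYP-D3(BJ)/def2-SVP to ωB97X-D/def2-TZVP//B3LYP-D3(BJ)/def2-SVP raises the barrier, counted from the reactant at its lowest located minimum, by 2.3 kcal/mol.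

Where does the step lead? The path ends with a reaction energy in electronic energy between the minima at the two ends of the path at ωB97M-V/def2-TZVP//B3LYP-D3(BJ)/def2-SVP in the gas phase that comes to 4.5 kcal/mol. Its two ends also give a reaction energy in electronic energy between the minima at the two ends of the path at B3LYP-D3(BJ)/def2-SVP in the gas phase that comes to 7.1 kcal/mol. The two sides show a reaction energy in electronic energy between the separate, relaxed molecules of the two sides at ωB97M-V/def2-TZVP//B3LYP-D3(BJ)/def2-SVP in the gas phase that comes to 10.9 kcal/mol. The blind forecast of 2.0 kcal/mol for the reaction energy in electronic energy between the separate, relaxed molecules of the two sides at ωB97M-V/def2-TZVP//B3LYP-D3(BJ)/def2-SVP in the gas phase lies 8.9 kcal/mol under the calculated value.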